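`C[N:3]1[C:7](=[O:5])[C:9](=O)[C:8](Cl)=[C:2]1c1ccc(Cl)cc1`

Bonds to sort out: N3-C7 and C7-C9, in `C[N:3]1[C:7](=[O:5])[C:9](=O)[C:8](Cl)=[C:2]1c1ccc(Cl)cc1>>C/[N:3]=[C:2](\c1ccc(Cl)cc1)[C:8](Cl)=[C:9]=O.[C-:7]#[O+:5]`. As drawn, from left to right, this step is a loss of carbon monoxide from a pyrrole-2,3-dione to an imidoylketene. The left side is one molecule, a five-membered ring of one nitrogen and four carbons. Its path runs N3, C7, C9, C8, C2 and closes back on N3. C7 and C9 are adjacent carbonyl carbons, with O5 on C7, and C8-C2 is the ring's carbon-carbon double bond. At the reacting atoms there is a methyl group on N3, a para-chlorophenyl group on C2 and a chlorine on C8. The right side is two molecules: the open-chain imidoylketene and carbon monoxide. N3-C7 breaks and C7-C9 breaks, which opens the ring and leaves O5 as the one partner of C7. Both atoms of carbon monoxide come from one of the ring's carbonyl groups. No bond joins two atoms that were apart on the left. C7-O5 is a double bond on the left and a triple bond on the right, with a formal negative charge on C7 and a formal positive charge on O5. In the chain, N3-C2 rises to a double bond. C8-C2 drops to a single bond. C9-C8 rises to a double bond, which gives C9 two double bonds, one to C8 and one to its oxygen: this is the ketene end of the chain. Everything here is at B3LYP-D3(BJ)/def2-SVP in the gas phase, the geometries and harmonic frequencies too; throughout this class one molecule becomes two; a reaction energy here is the product side's energy less the reactant side's, taken between the separate, relaxed molecules of the two sides. This step's reaction energy is 46.7 kcal/mol in electronic energy and 41.8 kcal/mol with zero-point energy: a correction of -4.9 kcal/mol. Zero-point energy is what vibrations hold even at absolute zero; where one molecule splits, some of its vibrations turn into translation and rotation of the two parts, which takes from the product side's zero-point energy. Over all 8,144 computed steps in which one molecule becomes two, whatever their class, none larger than 24 non-hydrogen atoms, around a median of -3.8 kcal/mol, four in five of the corrections lie from -5.0 kcal/mol to -2.4 kcal/mol; so a step of no known class is estimated by its electronic reaction energy less 3.8 kcal/mol, with 1.4 kcal/mol as the margin. In this class by itself 226 steps are counted: a median correction of -4.8 kcal/mol, with four in five from -5.1 kcal/mol to -4.6 kcal/mol; this step lies inside that range. On a further step of the class the estimate of the reaction energy with zero-point energy is its electronic reaction energy less 4.8 kcal/mol, give or take 0.3 kcal/mol (how far that range reaches from its median); neither margin says how accurate a reaction energy is at this level: each measures the spread of the correction. For this step the count of molecules alone leads to 42.9 kcal/mol, the calculation to 41.8 kcal/mol: a gap of 1.1 kcal/mol, inside the count's margin of 1.4 kcal/mol. With the class's median instead, 46.7 kcal/mol less 4.8 kcal/mol makes 41.9 kcal/mol, 0.1 kcal/mol away from the computed 41.8 kcal/mol, inside the class's margin of 0.3 kcal/mol; of the two the class's rule lands nearer. With the geometries unchanged, a better level, ωB97M-V/def2-TZVP, gives this step an electronic reaction energy of +36.1 kcal/mol.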